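As drawn, the trifluoromethoxy member is `Clc1ccc([N:6]=[N+:3]=[N-:4])cc1.C[C:8](C)=[CH:1]OC(F)(F)F>>C[C:8]1(C)[N:6](c2ccc(Cl)cc2)[N:3]=[N:4][C@H:1]1OC(F)(F)F`: the aryl azide `[N-:4]=[N+:3]=[N:6]c1ccc(Cl)cc1` adds across a trisubstituted double bond, N4 closing onto C1 and N6 closing onto C8. The cyanomethyl member brings the same azide to the alkene `C[C:8](C)=[CH:1]CC#N`. In both alkenes C8 carries two methyl groups and C1 carries one hydrogen and the group that varies. That group therefore stands directly on an atom that gains a bond. In the trifluoromethoxy member an oxygen is joined to C1, and in the cyanomethyl member a methylene is joined to C1, with the cyano group attached to that methylene.

The forecaster reasoned that the alkene's filled pi orbital would interact chiefly with the azide's empty orbital, and that a drained pi system would mean a taller barrier. The cyanomethyl group was thought to withdraw only weakly through the sigma framework. The forecaster expected the trifluoromethoxy oxygen to donate little into the double bond and its inductive pull to lower the filled pi level. The forecaster reasoned that any residual donation would polarize the alkene against N4 bonding to C1. The forecaster concluded that the cyanomethyl member would have the lower barrier, and it also put a figure on the gap that would separate the two.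

Unless something else is named, barriers are counted from the separated molecules and given in electronic energy, in the gas phase, at ωB97M-V/def2-TZVP//B3LYP-D3(BJ)/def2-SVP. On the direction of the change, the blind forecast that the cyanomethyl member would have the lower barrier holds: the barrier in electronic energy above the separated molecules at ωB97M-V/def2-TZVP//B3LYP-D3(BJ)/def2-SVP in the gas phase for the trifluoromethoxy member, 21.8 kcal/mol, is higher than that for the cyanomethyl member, 17.9 kcal/mol. The blind forecast of 2.0 kcal/mol for the gap by which the cyanomethyl member would lie below the other, both barriers taken in electronic energy above the separated molecules at ωB97M-V/def2-TZVP//B3LYP-D3(BJ)/def2-SVP in the gas phase, came out 1.9 kcal/mol too small, which counts as a hit. Between the two groups on C1, the barrier in electronic energy above the separated molecules at ωB97M-V/def2-TZVP//B3LYP-D3(BJ)/def2-SVP in the gas phase of the trifluoromethoxy member lies 3.9 kcal/mol above that of the cyanomethyl member.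

The next place to look is the transition state of each member. The charges are IAO charges and the bond orders are of Wiberg's kind, in the IAO basis, at B3LYP-D3(BJ)/def2-SVP. The transition state is early in both members. The change sits on C1, and the bond to ask about is N4-C1, with N6-C8 as its partner at the other end of the alkene. N4-C1 at the transition state of the trifluoromethoxy member, 2.07 Å, is shorter than N6-C8, 2.24 Å, and N6-C8 at the transition state of the cyanomethyl member, 2.21 Å, is longer than N4-C1, 2.09 Å. The two members are about the same in the N6-C8 distance, the N4-C1 distance, the charge on N6 and the charge on C8, all at the transition state.

The contrast appears on the carbon that carries the varied group. The charge on C1 at the transition state of the trifluoromethoxy member, 0.02 e, is more positive than that at the transition state of the cyanomethyl member, -0.15 e. At N4, the nitrogen closing onto that carbon, the trifluoromethoxy member has a charge of -0.14 e on N4 at the transition state of the trifluoromethoxy member, and the cyanomethyl member has a charge of -0.16 e on N4 at the transition state of the cyanomethyl member.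

Both products are drawn with a ring of five atoms: C1, C8, N6, N3 and N4. For the end of the step, the reaction energy in electronic energy between the separate, relaxed molecules of the two sides at ωB97M-V/def2-TZVP//B3LYP-D3(BJ)/def2-SVP in the gas phase for the trifluoromethoxy member, -28.4 kcal/mol, is higher than that for the cyanomethyl member, -30.3 kcal/mol. A final look goes back to the barriers of the two members: the barrier in electronic energy above the separated molecules at B3LYP-D3(BJ)/def2-SVP in the gas phase for the trifluoromethoxy member, 16.0 kcal/mol, is higher than that for the cyanomethyl member, 11.0 kcal/mol.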